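Groups at the reacting atoms, straight off the drawing: `FC(F)(F)OC/[C:8](=[O+:4]/[O-:3])[CH2:6]OC(F)(F)F>>FC(F)(F)OC/[C:8]([O:4][OH:3])=[CH:6]/OC(F)(F)F`. On the left, the centre of things is C8. It carries O4 by a double bond, and O4 carries O3 as the end of the chain; O4 has the formal plus charge and O3 the formal minus charge. The other two substituents on C8 are alike as drawn: each is a methylene bearing a trifluoromethoxy group through its oxygen. One of these methylenes is C6, and H6 is one of its two hydrogens. The other methylene has no label and comes through the step as drawn, still on C8 with its trifluoromethoxy group. So the carbon that holds the moving hydrogen also bears a trifluoromethoxy group, and its neighbour C8 bears the two charged oxygens. On the right, the molecule has no formal charges. C8 carries O4 by a single bond, O4 carries O3, and O3 carries the former H6: a hydroperoxide group on C8. C6 has one hydrogen and its trifluoromethoxy group, and it is joined to C8 by a double bond.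

The step drawn here, read from left to right, is a 1,4-shift of a hydrogen from the syn alkyl group of a carbonyl oxide to its end oxygen.

Now the account of the bonds, atom by atom. H6-O3 forms: the end oxygen, the one drawn with the minus charge, takes up the hydrogen. H6-C6 breaks, which leaves C6 with one hydrogen. In the same step C6-C8 rises to a double bond and C8-O4 drops to a single bond. The oxygen-oxygen link is drawn single on both sides. The hydrogen crosses along the chain C6, C8, O4, O3, and its two ends are the atoms that change partners. The formal charges on O4 and O3 are gone on the right. The trifluoromethoxy group on C6 ends up on a doubly bonded carbon, and the one on the unlabelled arm stays on a methylene. The question for these notes: how far along the path does the saddle point of this shift lie, and where does that stand among the steps of its class?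

A bond's progress is the share made of its change in Wiberg bond order from end to end of the path; the energies, electronic, in the gas phase, at B3LYP-D3(BJ)/def2-SVP, count from the minimum at the reactant end of the path. 23.0 kcal/mol up to the saddle point, -20.6 kcal/mol from end to end of the path. The saddle point has H6-O3 at 1.30 Å (bond order 0.43) and H6-C6 at 1.40 Å (bond order 0.45). On the mean the two forming and breaking bonds have come 50% of their way at the saddle point; the 54 steps of its class computed alike show a median of 44%, eight of ten between 42% and 48%: this step lies over the upper end of that span. Up to a reaction energy of -17.3 kcal/mol, their median, these steps make up the more downhill half, with saddle points at a median of 43%; the other half at 46%: 3 points apart, the more downhill half the less far along, but step by step the tie is weak (a correlation of +0.27 between reaction energy and progress; under +0.50): in this class the two halves do not part clearly; this step is of the more downhill half. The 167 classes computed alike, cut in three by their median reaction energies: in the most downhill third (-107.9 kcal/mol to -35.0 kcal/mol) the classes' saddle points lie at a median of 26%, in the middle third at 39%, in the third at the uphill end (-7.8 kcal/mol to +38.4 kcal/mol) at 51%; this step's class, at -17.3 kcal/mol, is of the middle third; for related steps textbooks know this direction, the more downhill the earlier the saddle point, as the Hammond postulate. Eight of ten or more of the steps of this step's class keep within 4 points of its median; allow for as much on a next step of the class.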